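How high is the barrier of the step below, and how far does that number differ from level to level on one set of structures?

In `CC[C:7](=O)[N:4](C)/[CH:6]=[N:1]/c1ccc(Br)cc1>>CC[C:7](=O)[N:1](c1ccc(Br)cc1)/[CH:6]=[N:4]/C`, C7 is the carbonyl carbon of a propanoyl group, and its ethyl group plays no part in the bond changes. In the reactant, C7 is bonded to N4. N4 also carries a methyl group and C6, a carbon with one hydrogen. C6 is double-bonded to N1, and N1 bears a bromophenyl group. Comparing the two sides, C7-N1 forms and C7-N4 breaks. N4-C6 rises to a double bond, and C6-N1 drops to a single bond. The methyl group stays on N4 and the bromophenyl group stays on N1, so N1 in the product carries the propanoyl group, the bromophenyl group and C6.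

The step drawn here, read from left to right, is a 1,3-shift of an acyl group between the two nitrogens of an amidine.

Two questions are now open. How high is the saddle point between these two minima, and where does the product stand against the reactant? How far do these two numbers differ from one level to the next?

The saddle point and the minima on both sides were optimised at B3LYP-D3(BJ)/def2-SVP, and every other level here is a single point on those structures. For the energies, unless something else is named, barriers are counted from the reactant at its lowest located minimum and given in electronic energy, in the gas phase, at B3LYP-D3(BJ)/def2-SVP. The geometry's own level gives a 37.4 kcal/mol barrier at B3LYP-D3(BJ)/def2-SVP in the gas phase, in electronic energy, above the reactant at its lowest located minimum. For the two ends of the step, the calculation has a reaction energy of 4.4 kcal/mol at B3LYP-D3(BJ)/def2-SVP in the gas phase, in electronic energy, between the reactant and the product, each at its lowest located minimum.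

The next level to take is the one with another basis set, B3LYP-D3(BJ)/6-31G(d). On the same structures it gives a 38.0 kcal/mol barrier at B3LYP-D3(BJ)/6-31G(d)//B3LYP-D3(BJ)/def2-SVP in the gas phase, in electronic energy, above the reactant at its lowest located minimum. Between the two ends of the step stands a reaction energy of 4.3 kcal/mol at B3LYP-D3(BJ)/6-31G(d)//B3LYP-D3(BJ)/def2-SVP in the gas phase, in electronic energy, between the reactant and the product, each at its lowest located minimum. From B3LYP-D3(BJ)/def2-SVP to B3LYP-D3(BJ)/6-31G(d)//B3LYP-D3(BJ)/def2-SVP the barrier, counted from the reactant at its lowest located minimum, moves by 0.6 kcal/mol: the two values count as about the same; both barriers are in electronic energy in the gas phase.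

Another functional comes next, with its own basis set, as PBE0-D3(BJ)/def2-TZVP. The saddle point there has a 36.9 kcal/mol barrier at PBE0-D3(BJ)/def2-TZVP//B3LYP-D3(BJ)/def2-SVP in the gas phase, in electronic energy, above the reactant at its lowest located minimum. The two minima are separated by a reaction energy of 5.0 kcal/mol at PBE0-D3(BJ)/def2-TZVP//B3LYP-D3(BJ)/def2-SVP in the gas phase, in electronic energy, between the reactant and the product, each at its lowest located minimum. From B3LYP-D3(BJ)/def2-SVP to PBE0-D3(BJ)/def2-TZVP//B3LYP-D3(BJ)/def2-SVP the barrier, counted from the reactant at its lowest located minimum, moves by 0.5 kcal/mol: the two values count as about the same; both barriers are in electronic energy in the gas phase.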